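Let us start with what the drawing gives us. In `C[S:9]C(F)(F)F` the sulfur S9 carries a methyl group and a trifluoromethyl group. In `C1CC1[C:3](=[O:6])[O:5][OH:2]` the carbon C3 carries a three-membered ring, the doubly bonded O6 and the singly bonded O5. O5 is bonded to O2, and O2 holds the hydrogen H2.

Written out, the whole step is `C[S:9]C(F)(F)F.C1CC1[C:3](=[O:6])[O:5][OH:2]>>C[S@@:9](C(F)(F)F)=[O:2].C1CC1[C:3]([OH:6])=[O:5]`.

The step drawn here, read from left to right, is an oxidation of a sulfide or thiophene at sulfur by a peracid.

Reading across the arrow, S9-O2 forms and H2-O6 forms, while O2-H2 and O2-O5 break. In the same step O5-C3 rises to a double bond and C3-O6 drops to a single bond. On the right we are left with `C[S@:9](=[O:2])C(F)(F)F`, which now carries O2 on sulfur, and the acid `[O:5]=[C:3]([OH:6])C1CC1`, which has the former H2 on O6.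

The saddle point and the minima on both sides were optimised at B3LYP-D3(BJ)/def2-SVP. On those same structures, B3LYP/6-31G(d) and M06-2X/6-31G(d) are single points. That leaves us three questions for the board. How high is the saddle point at the level of the geometry? How far does that number differ at each of the other two levels? And how far apart in energy do the two sides of the step lie at each level?

Barriers are counted from the separated molecules; unless something else is named they are given in electronic energy, in the gas phase, at B3LYP-D3(BJ)/def2-SVP.

We take the shifts to begin with, one level at a time. Set against B3LYP-D3(BJ)/def2-SVP, B3LYP/6-31G(d)//B3LYP-D3(BJ)/def2-SVP raises the barrier, counted from the separated molecules, by 3.2 kcal/mol, both in electronic energy in the gas phase. We turn to the remaining single-point level, and set against B3LYP-D3(BJ)/def2-SVP, M06-2X/6-31G(d)//B3LYP-D3(BJ)/def2-SVP raises the barrier, counted from the separated molecules, by 13.3 kcal/mol, both in electronic energy in the gas phase.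

What, then, are the barriers themselves? Keeping the structures of the saddle point and of the minima on both sides as B3LYP-D3(BJ)/def2-SVP gave them, the barrier in electronic energy above the separated molecules in the gas phase is 13.1 kcal/mol at B3LYP-D3(BJ)/def2-SVP, 16.3 kcal/mol at B3LYP/6-31G(d) and 26.4 kcal/mol at M06-2X/6-31G(d).

Now the two ends of the path. The level of the geometry gives a reaction energy of -23.4 kcal/mol in electronic energy between the separate, relaxed molecules of the two sides at B3LYP-D3(BJ)/def2-SVP in the gas phase. The next single point brings a reaction energy of -24.4 kcal/mol in electronic energy between the separate, relaxed molecules of the two sides at B3LYP/6-31G(d)//B3LYP-D3(BJ)/def2-SVP in the gas phase. The remaining one brings a reaction energy of -24.0 kcal/mol in electronic energy between the separate, relaxed molecules of the two sides at M06-2X/6-31G(d)//B3LYP-D3(BJ)/def2-SVP in the gas phase. Outside that comparison, ωB97M-V/def2-TZVP, which benchmarks usually find more accurate, gives this step a reaction energy of -37.4 kcal/mol on the same geometries. M06-2X/6-31G(d) puts the barriers of this class too high, and here B3LYP-D3(BJ)/def2-SVP happens to be the better guide: in the gas phase it gives this step an electronic barrier of 13.1 kcal/mol above the separated molecules.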